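Look at the reaction as drawn, and begin with the groups that sit on the reacting atoms: `C/[N:9]=[N+:5](\C)[N-:4]c1cc(F)cc(F)c1.C[C:8]#[CH:2]>>C[N:9]1[N:5](C)[N:4](c2cc(F)cc(F)c2)[C:8](C)=[CH:2]1`. On the left stands the azimine `C/[N:9]=[N+:5](\C)[N-:4]c1cc(F)cc(F)c1`, with its chain of three nitrogens, N9, N5 and N4. What does each of them carry? N9 carries a methyl group, N5 carries a second methyl group, and N4 carries a phenyl ring with a fluorine on each of its two meta positions. Beside it stands the alkyne `[CH:2]#[C:8]C`. Its triple bond joins C8 and C2. C8 carries a methyl group and C2 carries a hydrogen, so the alkyne has two different ends. The nitrogen chain has two different ends as well, with methyl on N9 and the difluorophenyl group on N4. Mark the formal charges too: as drawn, N5 bears the plus charge, N4 bears the minus charge, and N9 is doubly bonded to N5.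

As drawn, from left to right, this step is a 1,3-dipolar cycloaddition of an azimine to an alkyne.

Which ends meet? Turn to the right-hand side, `C[C:8]1=[CH:2][N:9](C)[N:5](C)[N:4]1c1cc(F)cc(F)c1`, and read off the neighbours. N9 is now bonded to C2, and N4 is now bonded to C8. So N9-C2 forms and N4-C8 forms: two new bonds, each running from one end of the nitrogen chain to one carbon of the alkyne. What happens to the bonds already there? N9-N5 drops to a single bond. C2-C8 drops to a double bond, and that double bond stays in the product. N5-N4 is drawn as a single bond on both sides. Does anything break away? As drawn, every atom of both partners ends up in one molecule, and the formal charges are gone.

What do you hold at the end? The product is a five-membered ring of three nitrogens and two carbons. Walk round it and you meet the groups again. The difluorophenyl group on N4 and the methyl group on C8 now stand on neighbouring ring atoms. The hydrogen on C2 stands next to the methyl group on N9, and the methyl group on N5 keeps its place in the middle of the nitrogen chain. At the saddle point between the two sides, the reacting atoms N9, N5, N4, C8 and C2 form a ring of five atoms.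

At B3LYP-D3(BJ)/def2-SVP in the gas phase: electronic energies, counted from the complex of the two partners; a bond's progress is the share made of its change in Wiberg bond order between the path's two ends. The barrier comes to 22.1 kcal/mol, the reaction energy to -47.7 kcal/mol. The saddle point in numbers: N9-C2 2.00 Å (bond order 0.41) and N4-C8 2.24 Å (bond order 0.30). On the mean the two forming bonds have come 34% of their way at the saddle point; the 158 steps of its class computed alike show a median of 30%, eight of ten between 28% and 32%: this step lies over the upper end of that span. Of these steps the half with a reaction energy of -51.5 kcal/mol or under has its saddle points at a median of 29%, the other half at 30%: within a point of each other: in this class the two halves do not part; this step is of the less downhill half. Beside two other classes computed alike, from the most downhill on, each with its median reaction energy and the median of how far the bonds have come at its saddle points: this step's own class, 158 steps: -51.5 kcal/mol, 30%; 434 steps of the kind a 1,3-dipolar cycloaddition of an azide to an alkene: -21.0 kcal/mol, 35%; 42 steps of the kind a Chugaev elimination: +2.6 kcal/mol, 45%. Eight of ten or more of the steps of this step's class keep within 2 points of its median; allow for as much on a next step of the class.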